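`c1c[cH:5][n:2][n:3][cH:4]1.CC(C)[C:7]#[CH:6]`

Two bonds have to be made, C4-C6 and C5-C7, and two have to be broken, C4-N3 and N2-C5, in this reaction: `c1c[cH:5][n:2][n:3][cH:4]1.CC(C)[C:7]#[CH:6]>>CC(C)[c:7]1[cH:5]cc[cH:4][cH:6]1.[N:3]#[N:2]`.

As drawn, from left to right, this step is a Diels-Alder reaction of a triazine or pyridazine with an alkyne in which dinitrogen leaves in the same kinetic step. From the saddle point the path followed at this level leads down to the aromatic ring and dinitrogen and passes the bicyclic adduct's geometry without stopping at a minimum.

Which molecule brings which atoms? The six-membered ring `c1c[cH:5][n:2][n:3][cH:4]1` is pyridazine, with its nitrogen atoms N2 and N3 bonded to each other. C4 stands on N3 and C5 on N2, and two unlabelled ring carbons link C4 to C5 along the other side of the ring. The alkyne `[CH:6]#[C:7]C(C)C` brings C6 and C7, joined by a triple bond.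

What sits at the reacting atoms? C4, C5 and C6 each carry one hydrogen, and C7 carries the isopropyl group.

Which end of the alkyne goes to which ring carbon? The hydrogen-bearing end C6 goes to C4, and the substituted end C7 goes to C5.

What is new in the products? The carbon ring of `CC(C)[c:7]1[cH:5]cc[cH:4][cH:6]1` is new, with C6-C7 as a ring bond in place of the triple bond. C7 bears the isopropyl group, and C4, C5 and C6 bear one hydrogen each. Beside it stands dinitrogen, `[N:3]#[N:2]`, with N3-N2 now a triple bond.

Measured from the separated molecules, the two barriers share one level, B3LYP-D3(BJ)/def2-SVP in the gas phase, which also gave geometries and harmonic frequencies; in this class two molecules meet at the saddle point. No vibration is ever at rest; what all of them keep at absolute zero is the zero-point energy, and its change enters the barrier.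

A correction of +0.8 kcal/mol leads from this step's barrier of 26.1 kcal/mol in electronic energy to 26.9 kcal/mol with zero-point energy. Over 296 counted steps of the class: a median correction of +0.8 kcal/mol, +0.5 kcal/mol to +1.1 kcal/mol for four in five; this step's correction lies inside that range.

Expect a further step's barrier with zero-point energy to be its electronic barrier plus 0.8 kcal/mol, with a margin of 0.3 kcal/mol, as in at least four of five counted steps of the class. For this step the sum is 26.9 kcal/mol, the computed barrier 26.9 kcal/mol: a gap of 0.0 kcal/mol, inside the margin.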